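The same two molecules stand at the start of all four paths: the diene `Br[C:3]([CH:9]=[CH2:1])=[CH2:6]` and the aldehyde `FC(F)(F)[CH:5]=[O:7]`. The diene carries its bromine on C3, an inner carbon, and has two methylene ends, C6 next to C3 and C1 next to C9. The aldehyde offers the carbon C5, which bears the trifluoromethyl group, and the oxygen O7. Each path closes a ring from these atoms, and the reacting atoms form a ring of six atoms at every transition state.

What differs is which end meets which. In the two meta paths the new bonds are C6-C5 and C1-O7, which gives `FC(F)(F)[C@@H:5]1[CH2:6][C:3](Br)=[CH:9][CH2:1][O:7]1`. In the two para paths the aldehyde is turned round: the new bonds are C1-C5 and C6-O7, which gives `FC(F)(F)[C@H:5]1[CH2:1][CH:9]=[C:3](Br)[CH2:6][O:7]1` on the endo para path and `FC(F)(F)[C@@H:5]1[CH2:1][CH:9]=[C:3](Br)[CH2:6][O:7]1` on the exo para path. These two drawings are mirror images, and the hand shown is arbitrary: each para path gives both enantiomers. Within each pair, one path goes by the name endo and the other by the name exo. In every path the two outer double bonds of the diene and C5-O7 drop to single bonds, while the bond between C3 and C9 rises to a double bond.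

Three things are open. How far have the new bonds come at each transition state? Do the two new bonds of one path advance alike? How high is each barrier from the common zero?

A word on the measure comes before the bonds: by bond order is meant the Wiberg bond order in the IAO basis, at B3LYP-D3(BJ)/def2-SVP. On the endo meta path, C6-C5 has covered 48% of the way to its product bond order at the transition state of the endo meta path, and C1-O7 has covered 28% of the way to its product bond order. As for the sequence, C6-C5 is further along than C1-O7 at the transition state of the endo meta path. This saddle point shows a synchronicity of 0.74 at the transition state of the endo meta path.

Next the endo para path, where the carbon of the aldehyde meets the other methylene end. Here C1-C5 has covered 45% of the way to its product bond order at the transition state of the endo para path, and C6-O7 has covered 32% of the way to its product bond order. The optimised structure has a synchronicity of 0.83 at the transition state of the endo para path.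

Then the exo para path, with the same pair of new bonds. In the calculation C1-C5 has covered 43% of the way to its product bond order at the transition state of the exo para path, and C6-O7 has covered 34% of the way to its product bond order. It comes with a synchronicity of 0.88 at the transition state of the exo para path.

The exo meta path returns to the bonds of the endo meta path. There C6-C5 has covered 46% of the way to its product bond order at the transition state of the exo meta path, and C1-O7 has covered 30% of the way to its product bond order. Again, at the transition state of the exo meta path, C6-C5 is further along than C1-O7. Its saddle point shows a synchronicity of 0.80 at the transition state of the exo meta path.

Where along the way do these four saddle points lie? By the bond orders, the transition state is early in all four paths.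

Now the energies, and the convention for them: the level is ωB97M-V/def2-TZVP//B3LYP-D3(BJ)/def2-SVP in the gas phase and the energies are given in electronic energy, unless something else is named; a barrier is counted from the separated molecules. How much energy does ring closure set free in each case? The four computed values stand, in rising order of the reaction energy in electronic energy between the separate, relaxed molecules of the two sides at ωB97M-V/def2-TZVP//B3LYP-D3(BJ)/def2-SVP in the gas phase: the endo meta path, -36.6 kcal/mol, and the exo meta path, -36.6 kcal/mol, and the endo para path, -36.5 kcal/mol, and the exo para path, -36.5 kcal/mol, about the same.

How high are the barriers? The calculation places them, in rising order of the barrier in electronic energy above the separated molecules at ωB97M-V/def2-TZVP//B3LYP-D3(BJ)/def2-SVP in the gas phase: the endo meta path, 17.3 kcal/mol, and the exo meta path, 17.4 kcal/mol, about the same; the endo para path, 18.7 kcal/mol; the exo para path, 19.8 kcal/mol. Across the four, it finds a range of 2.5 kcal/mol between the lowest and the highest value of the barrier in electronic energy above the separated molecules at ωB97M-V/def2-TZVP//B3LYP-D3(BJ)/def2-SVP in the gas phase in the series.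

What separates meta from para within the endo pair? For these two, the barrier in electronic energy above the separated molecules at ωB97M-V/def2-TZVP//B3LYP-D3(BJ)/def2-SVP in the gas phase of the endo meta path lies 1.4 kcal/mol below that of the endo para path. Set against the exo para path, the barrier in electronic energy above the separated molecules at ωB97M-V/def2-TZVP//B3LYP-D3(BJ)/def2-SVP in the gas phase of the exo para path lies 2.5 kcal/mol above that of the endo meta path.

What separates endo from exo within the meta pair? For these two, the barrier in electronic energy above the separated molecules at ωB97M-V/def2-TZVP//B3LYP-D3(BJ)/def2-SVP in the gas phase of the exo meta path and that of the endo meta path lie 0.1 kcal/mol apart, which counts as about the same. As to a verdict, the endo meta path and the exo meta path lie too close to name a winner.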